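Look at the reactant with me: `CC(N)[CH2:4][NH:6][CH:9](C)[CH:8](C)C`. You see one chain with a secondary nitrogen, N6, in its middle. On one side N6 is bonded to C4, a methylene carbon that carries H4. On the other side it is bonded to C9, and C9 in turn is bonded to C8, the carbon of an isopropyl group.

Now the products: `C[C@@H](N)/[CH:4]=[NH+:6]\[CH-:9]C` and `C[CH2:8]C`. What has to happen to get there? Propane leaves, so C9-C8 breaks. C8 needs a hydrogen to become propane, and it takes the one from the other side of the nitrogen: C4-H4 breaks and C8-H4 forms. What stays is drawn with a positive N6, a double bond from C4 to N6 and a negative C9.

Trace the reacting atoms: H4, C4, N6, C9, C8, and back to H4. At the transition state they form a ring of five atoms. One molecule goes in and two come out.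

How much does that cost? A word on conventions before the energy: the level is ωB97M-V/def2-TZVP//B3LYP-D3(BJ)/def2-SVP in the gas phase and the energies are given in electronic energy, unless something else is named; a barrier is counted from the minimum at the reactant end of the path. For the climb to the saddle point the calculation finds a barrier of 84.6 kcal/mol in electronic energy above the minimum at the reactant end of the path at ωB97M-V/def2-TZVP//B3LYP-D3(BJ)/def2-SVP in the gas phase. And where do the products end up? The path closes with a reaction energy of 48.3 kcal/mol in electronic energy between the minima at the two ends of the path at ωB97M-V/def2-TZVP//B3LYP-D3(BJ)/def2-SVP in the gas phase.

Could you have come near that barrier with nothing computed for this molecule? For that you need relatives, and you need to know what makes them relatives.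

The members of the class share this much: C8-H4 forms, C9-C8 and C4-H4 break, and C9-N6 and C4-N6 change their bond order, from one reactant molecule, in the RGD1 data set, computed anew at B3LYP-D3(BJ)/def2-SVP. Nothing else is shared by rule. The numbers of the class are counted over 43 of the reactions of this class from the RGD1 data set that we have computed anew, each with a path of our own that joins its two ends.

Where does this set of reactions lie? Its middle is a median barrier of the class of 83.9 kcal/mol in electronic energy above the minimum at the reactant end of the path. Toward its foot stands a 10th-percentile barrier of the class of 74.2 kcal/mol, and for the energy between the two ends there is a median reaction energy of the class of 50.2 kcal/mol in electronic energy.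

Now leave our reaction out and ask the others. The result: the class card's estimate of 83.9 kcal/mol for the barrier in electronic energy above the minimum at the reactant end of the path at ωB97M-V/def2-TZVP//B3LYP-D3(BJ)/def2-SVP in the gas phase, made without this reaction, came out 0.7 kcal/mol too low. How good is this way of estimating over the set? Tested the same way throughout, it shows a mean absolute error of 5.2 kcal/mol for the card's own estimate of the barrier in electronic energy (the median of the other members), each member left out in turn. In addition, for 28% of the members the left-out estimate lies within two kcal/mol of the calculated barrier.

The same game can be played with the geometry of the saddle point. Take the forming bond to hydrogen: the class card's estimate of 1.47 Å for C8-H4 at the transition state, made without this reaction, came out exactly right. For the carbon-carbon bond, the class card's estimate of 2.60 Å for C9-C8 at the transition state, made without this reaction, came out 0.04 Å too short. For the bond to hydrogen that is given up, the class card's estimate of 1.36 Å for C4-H4 at the transition state, made without this reaction, came out 0.04 Å too long. The optimised saddle point itself has 1.47 Å for C8-H4 and 2.64 Å for C9-C8 and 1.32 Å for C4-H4 at the transition state.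

How far has the chain come apart while the hydrogen is in transit? To speak of that, note that by bond order is meant the Wiberg bond order in the IAO basis, at B3LYP-D3(BJ)/def2-SVP. On that scale, C9-C8 is further along than C4-H4 at the transition state. As for the place of the saddle point on the path, this is a central transition state.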